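`COC(=O)[C@@:3]12C[C@](C)(OC)[C@@H:2]([CH:4]=[N:7]1)[N:9]=[N:5]2>>COC(=O)[C:3]1=[N:7][CH:4]=[CH:2][C@@](C)(OC)C1.[N:9]#[N:5]`

`CO[C@@]1(C)C[C@:3]2(C)[N:7]=[CH:4][C@H:2]1[N:9]=[N:5]2>>CO[C@@]1(C)C[C:3](C)=[N:7][CH:4]=[CH:2]1.[N:9]#[N:5]`

As drawn, from left to right, either reaction is a retro-Diels-Alder loss of dinitrogen from the bridged adduct of an azine and an alkene or allene.

Same in the methoxycarbonyl member, drawn first, and the methyl member, drawn second: the whole bridged frame and everything that happens to it. C3 and C2 are the bridgeheads, and three two-atom bridges join them. One bridge is N5-N9, a nitrogen-nitrogen double bond, with N5 on C3 and N9 on C2. Another is C4-N7, a carbon-nitrogen double bond, with N7 on C3 and C4 on C2. The third runs from C3 through a methylene to a quaternary ring carbon on C2, and that carbon carries a methyl group and a methoxy group.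

Two bonds break, C3-N5 and N9-C2, in the same step. C3-N7 rises to a double bond, C2-C4 rises to a double bond, and C4-N7 drops to a single bond. N5-N9 becomes the triple bond of dinitrogen, which is one of the products. The other product is a six-membered ring holding one nitrogen and two double bonds.

The one change sits on C3. The methoxycarbonyl member has a methoxycarbonyl group there, attached through its carbonyl carbon, and the methyl member has a methyl group. The varied group is directly on an atom of the breaking bond C3-N5, and it stays on C3 in the ring product, where C3 is double-bonded to N7.

For either member a barrier is the height above the reactant at its lowest located minimum; electronic energy and the level B3LYP-D3(BJ)/def2-SVP apply to every barrier here; the energies in both media rest on the geometries optimised in the gas phase; no lower barrier is named where the two lie within 1.0 kcal/mol.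

The methoxycarbonyl member's barrier stands at 6.0 kcal/mol and the methyl member's at 6.8 kcal/mol in the gas phase, a gap of 0.8 kcal/mol: too close to call.

In a conductor-like polarizable continuum model of toluene the barrier is 6.5 kcal/mol for the methoxycarbonyl member and 7.8 kcal/mol for the methyl member; between the two lies a gap of 1.3 kcal/mol, the methoxycarbonyl member being the lower.

Between the gas phase and the conductor-like model of toluene the two barriers move by +0.5 kcal/mol (the methoxycarbonyl member) and +1.0 kcal/mol (the methyl member); the gap between the two, counted as the methyl member's barrier less the methoxycarbonyl member's, changes from +0.8 kcal/mol to +1.3 kcal/mol, by 0.5 kcal/mol.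

Among 416 counted pairs that 385 reactions of the class form, by size, the median move is 1.0 kcal/mol for a barrier and 0.1 kcal/mol for a gap, and eight gaps of ten move by 0.2 kcal/mol or less; 71 of the pairs have a gap that is called in the gas phase: in the conductor-like model of toluene the order is kept in 58 of these, turned round in none and too close to call in 13; this pair is among those counted.

With a further pair of the class in view, carry the gap over from the gas phase to the conductor-like model of toluene unchanged and allow 0.2 kcal/mol, which covers eight cases of ten; against a gap's 0.1 kcal/mol, a barrier's own median move is 1.0 kcal/mol: twice as much or more; what is counted is what the change of medium does to a pair's gap, not the error of the continuum model.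

Worked on this pair: a move of 0.5 kcal/mol, beyond the allowance of 0.2 kcal/mol; in the gas phase the two are too close to call; in the conductor-like model of toluene the methoxycarbonyl member has the lower barrier.

How often such an estimate holds was counted on some computed cases of the class; for further cases it may hold less often.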